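`CC[c:9]1o[cH:5][cH:3][cH:2]1.N#C[C:7]#[C:1]C#N`

The ring of atoms in which the bonds change has six members, C9, C2, C3, C5, C1 and C7, and you can trace them in the reaction as drawn: `CC[c:9]1o[cH:5][cH:3][cH:2]1.N#C[C:7]#[C:1]C#N>>CC[C@:9]12O[C@H:5]([CH:3]=[CH:2]1)[C:1](C#N)=[C:7]2C#N`. As drawn, from left to right, this step is a Diels-Alder reaction with an alkyne as the dienophile. What are the two molecules on the left? The first is a furan, a five-membered ring of one oxygen and four carbons, and the two carbons attached to that oxygen are C9 and C5. The second is dicyanoacetylene, a linear molecule with the triple bond C7-C1 at its centre. What sits at the reacting atoms? C9 bears an ethyl group and C5 a hydrogen, so the two ends of the furan differ, whereas C7 and C1 each bear a cyano group, so the two ends of the alkyne are alike. And on the right? You find one molecule, a bridged bicycle: a carbon ring of six atoms spanned by the former furan oxygen, which now forms a one-atom bridge. Which bonds are new? There are two: C9-C7 forms, and C5-C1 forms. Which are gone? No bond breaks; the other changes are changes of order. C7-C1 drops to a double bond, C9-C2 and C3-C5 each drop to a single bond, and C2-C3 rises to a double bond. Throughout this class two molecules become one; both reaction energies are differences between the separate, relaxed molecules of the two sides, product side less reactant side; everything here is at B3LYP-D3(BJ)/def2-SVP in the gas phase, the geometries and harmonic frequencies too; each species counts as an ideal gas at 1 atm, 298.15 K. A correction of +14.8 kcal/mol leads from this step's reaction energy of -17.2 kcal/mol in electronic energy to -2.4 kcal/mol in free energy. Two molecules end as one, so free motion has turned into vibration: the entropy term alone comes to +13.3 kcal/mol; the rest of the correction, +1.5 kcal/mol, is zero-point energy and thermal enthalpy. For the 22,021 computed steps of whatever class in which two molecules become one, the largest with 28 non-hydrogen atoms, +18.1 kcal/mol is the median correction, and from +16.1 kcal/mol to +19.7 kcal/mol lie four in five; so a step of no known class is estimated by its electronic reaction energy plus 18.1 kcal/mol, with 2.0 kcal/mol as the margin. That count is mostly of cycloadditions, though, and a whole class of any kind can lie outside its margin, often at about 15 kcal/mol. In this one class 121 steps are counted: median correction +16.6 kcal/mol, four fifths of them between +15.6 kcal/mol and +19.0 kcal/mol; this step's own correction lies under that range. On a further step of the class the estimate of the reaction energy in free energy is its electronic reaction energy plus 16.6 kcal/mol, give or take 2.4 kcal/mol, as far as that range reaches from the median; both margins are on the correction between the two kinds of energy, neither on the level's own error. On this step, by the count of molecules alone, -17.2 kcal/mol plus 18.1 kcal/mol gives 0.9 kcal/mol, 3.3 kcal/mol from the computed -2.4 kcal/mol: outside the count's margin of 2.0 kcal/mol. With the class's median instead, -17.2 kcal/mol plus 16.6 kcal/mol makes -0.6 kcal/mol, 1.8 kcal/mol away from the computed -2.4 kcal/mol, inside the class's margin of 2.4 kcal/mol; here the class's rule comes nearer; a step beyond the end of the class's range that lies nearer the median can still lie inside the class's margin, which is that range's longer side.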